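Take the structures as drawn and claim nothing beyond them: `C1(=O)N(C[C@@H](O1)CO)c1ccc(-c2[c:8]c(c([N+](=O)[O-])cc2)OC[CH:4]=[CH2:7])c(F)c1>>C(O)[C@H]1CN(c2cc(F)c(-c3ccc([N+](=O)[O-])c4OC[CH:4][CH2:7][c:8]43)cc2)C(=O)O1`. C8 carries no hydrogen and is the radical centre of the reactant. In its ring it sits between the carbon that holds the oxygen of the allyl group and the carbon that holds the fluorinated aryl ring. The nitro group stands on the ring carbon next to that oxygen-bearing carbon. On the allyl group, C4 is bonded to the methylene that carries the oxygen, and C7 is the terminal methylene.

What must change? One bond forms, C7-C8. The C7-C4 double bond becomes single. In the product, C4 is the radical centre.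

As drawn, the step is an attack of an aryl radical on an allyl group that makes a six-membered ring.

The drawing leaves two things open. How close do C7 and C8 stand at the transition state? And how much has the double bond changed there? A baseline is needed for that double bond: the calculation shows C7-C4 at 1.32 Å at the path's reactant end. The saddle point shows C7-C8 at 2.33 Å at the transition state and C7-C4 at 1.35 Å at the saddle. Set beside these stand C7-C8 at 1.51 Å in the path's last minimum and C7-C4 at 1.48 Å at the product end.

Lengths give no height, and a sceptic asks for that separately. How high does the barrier lie, and where does the step finish? Energies come next: energies are gas-phase free energy (low modes after Grimme, at 298 K and 1 atm), counted from the minimum on the reactant side. The energies and geometries were produced by a neural network potential named OrbMol v2. This step carries a 5.8 kcal/mol barrier. Its balance is a -37.1 kcal/mol reaction energy from the first minimum to the last. A single starting conformer underlies the barrier. The potential was trained to match ωB97M-V/def2-TZVPD.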